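Which bonds have to be made and broken between the labelled atoms in `C/[N:8]=[C:4](\C)[O:7][c:2]1ccc(C(F)F)cc1>>C[N:8]([C:4](C)=[O:7])[c:2]1ccc(C(F)F)cc1`, and what are the molecules on its two sides?

The step drawn here, read from left to right, is a Chapman rearrangement.

C2-N8 has to form and C2-O7 has to break: the ring carbon C2 passes from O7 to N8. The reactant, `C/[N:8]=[C:4](\C)[O:7][c:2]1ccc(C(F)F)cc1`, is an imidate. Its central carbon C4 carries a methyl group, a single bond to O7 and a double bond to N8. N8 carries a methyl group of its own, and O7 links C4 to the benzene ring. C2 is the ring carbon that bears O7, and the ring carbon para to C2 bears a difluoromethyl group. The product, `C[C:4](=[O:7])[N:8](C)[c:2]1ccc(C(F)F)cc1`, is an amide. There N8 is bonded to three carbons: its methyl carbon, C4 and C2. O7 is bonded to C4 alone, as a carbonyl oxygen. Of the bonds at C4, O7-C4 rises to a double bond, and C4-N8 drops to a single bond. The methyl group on C4 makes this part of the product an acetyl group, and N8 is the amide nitrogen. Neither side carries a formal charge.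

The geometries come from B3LYP-D3(BJ)/def2-SVP and stay the same at both levels; by reaction energy is meant the difference between the reactant and the product, each at its lowest located minimum; the comparison is of electronic energies in the gas phase. This step's reaction energy is -18.6 kcal/mol at B3LYP/def2-SVP and -20.8 kcal/mol at B3LYP-D3(BJ)/def2-SVP; the shift is -2.2 kcal/mol. For this class (151 counted steps), shifts run from -3.4 kcal/mol to -1.7 kcal/mol in eight cases of ten, with a median of -2.4 kcal/mol; among those counted, this step lies inside that span. For a further step of this class, the reaction energy at B3LYP-D3(BJ)/def2-SVP is estimated as the one at B3LYP/def2-SVP less 2.4 kcal/mol, usually to within 1.0 kcal/mol, that span's farthest reach from its median; what the margin covers is the shift's spread among the counted steps, not the error of either level. Worked on this step, -18.6 kcal/mol less 2.4 kcal/mol makes -21.0 kcal/mol; the value computed at B3LYP-D3(BJ)/def2-SVP is -20.8 kcal/mol, a gap of 0.2 kcal/mol, inside the margin.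

How often such an estimate holds was counted on some computed cases of the class; for further cases it may hold less often.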